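`Clc1ccccc1[C:2]#[N+:5][N-:8][C:6](C1CC1)=[O:7]`

The reactant has a different group at each end of its chain. C2 bears a benzene ring with chlorine on the carbon next to the point of attachment, and C2 is triple-bonded to N5, which carries a formal positive charge. N8 carries a formal negative charge and bears the acyl carbon C6, which has a cyclopropyl group and the carbonyl oxygen O7. The chain runs from C2 through N5, N8 and C6 to O7, and the reaction as drawn is `Clc1ccccc1[C:2]#[N+:5][N-:8][C:6](C1CC1)=[O:7]>>Clc1ccccc1-[c:2]1[o:7][c:6](C2CC2)[n:8][n:5]1`. As drawn, from left to right, this step is a ring closure of an N-acyl nitrile imine to a 1,3,4-oxadiazole. C2-O7 forms, and both formal charges are gone in the product. C2-N5 drops to a double bond, C6-O7 drops to a single bond, and N8-C6 gains double-bond character. The product contains a five-membered ring.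

How high is the barrier on the way to that ring? What number does each kind of energy give, and from which minimum is the count taken? A convention comes in here: unless something else is named, barriers are counted from the reactant at its lowest located minimum and given in electronic energy, in the gas phase, at ωB97M-V/def2-TZVP//B3LYP-D3(BJ)/def2-SVP. For the saddle point of this ring closure, the calculation gives a 6.2 kcal/mol barrier at ωB97M-V/def2-TZVP//B3LYP-D3(BJ)/def2-SVP in the gas phase, in electronic energy, above the reactant at its lowest located minimum. Zero-point energy is the first term to enter the count. With it, the step has a 5.8 kcal/mol barrier at ωB97M-V/def2-TZVP//B3LYP-D3(BJ)/def2-SVP in the gas phase, in electronic energy with zero-point energy, above the reactant at its lowest located minimum. Going from electronic energy to electronic energy with zero-point energy at B3LYP-D3(BJ)/def2-SVP in the gas phase moves the barrier, counted from the reactant at its lowest located minimum, by 0.4 kcal/mol: the two values count as about the same. Thermal terms then lead to enthalpy, where the step shows a 5.2 kcal/mol barrier at ωB97M-V/def2-TZVP//B3LYP-D3(BJ)/def2-SVP in the gas phase, in enthalpy, above the reactant at its lowest located minimum. Free energy is the next kind, and the harmonic treatment yields a 6.9 kcal/mol barrier at ωB97M-V/def2-TZVP//B3LYP-D3(BJ)/def2-SVP in the gas phase, in free energy (harmonic, 1 atm), above the reactant at its lowest located minimum. Going from electronic energy to free energy (harmonic, 1 atm) at B3LYP-D3(BJ)/def2-SVP in the gas phase moves the barrier, counted from the reactant at its lowest located minimum, by 0.7 kcal/mol: the two values count as about the same. The treatment of the low modes comes next, and it leads to a 6.5 kcal/mol barrier at ωB97M-V/def2-TZVP//B3LYP-D3(BJ)/def2-SVP in the gas phase, in free energy (low modes after Grimme, 1 atm), above the reactant at its lowest located minimum. Going from electronic energy to free energy (low modes after Grimme, 1 atm) at B3LYP-D3(BJ)/def2-SVP in the gas phase moves the barrier, counted from the reactant at its lowest located minimum, by 0.3 kcal/mol: the two values count as about the same.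

The standard state of a free energy for a dissolved species is the reference concentration at which that species is taken to be present. The harmonic treatment on that footing gives a 6.9 kcal/mol barrier at ωB97M-V/def2-TZVP//B3LYP-D3(BJ)/def2-SVP in the gas phase, in free energy (harmonic, 1 M), above the reactant at its lowest located minimum. With the low modes after Grimme, the same footing gives a 6.5 kcal/mol barrier at ωB97M-V/def2-TZVP//B3LYP-D3(BJ)/def2-SVP in the gas phase, in free energy (low modes after Grimme, 1 M), above the reactant at its lowest located minimum.

The count so far starts from the reactant at its lowest located minimum. The reaction path has a minimum of its own at the reactant end, and that point is a separate zero. From there the climb comes out as a 5.1 kcal/mol barrier at ωB97M-V/def2-TZVP//B3LYP-D3(BJ)/def2-SVP in the gas phase, in electronic energy, above the minimum at the reactant end of the path.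

Where does the step lead? The ring closure has a reaction energy of -27.3 kcal/mol at B3LYP-D3(BJ)/def2-SVP in the gas phase, in electronic energy, between the minima at the two ends of the path. It also has a reaction energy of -36.7 kcal/mol at ωB97M-V/def2-TZVP//B3LYP-D3(BJ)/def2-SVP in the gas phase, in electronic energy, between the minima at the two ends of the path.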